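Two molecules react in this step. The first, `FC(F)(F)c1nccnn1`, is a six-membered ring with three nitrogens. With labels it reads `FC(F)(F)[c:6]1nc[cH:5][n:1][n:7]1`: C6 carries the trifluoromethyl group and is bonded to N7, C5 carries a hydrogen and is bonded to N1, and N1 and N7 are bonded to each other. Three bonds separate C6 from C5 either way round the ring. The second molecule is the alkyne `CC(=O)C(C)(C)[C:9]#[CH:3]`. C3 carries a hydrogen. C9 carries a quaternary carbon, which holds two methyl groups and an acetyl group.

The reaction as drawn is `FC(F)(F)[c:6]1nc[cH:5][n:1][n:7]1.CC(=O)C(C)(C)[C:9]#[CH:3]>>CC(=O)C(C)(C)[c:9]1[cH:5]cn[c:6](C(F)(F)F)[cH:3]1.[N:1]#[N:7]`. Two bonds form, C6-C3 and C5-C9, and these tie the two alkyne carbons to the ring. Two bonds break, C6-N7 and N1-C5, and N1 and N7 leave as dinitrogen. The new six-membered ring holds C6, C3, C9, C5 and the two unlabelled ring atoms of the triazine, one carbon and one nitrogen. In the drawn product the trifluoromethyl group stays on C6, the quaternary carbon stays on C9, and C3 stands between C6 and C9.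

The step drawn here, read from left to right, is a Diels-Alder reaction of a triazine or pyridazine with an alkyne in which dinitrogen leaves in the same kinetic step. From the saddle point the path followed at this level leads down to the aromatic ring and dinitrogen; at the bicyclic adduct's geometry, far below the saddle point, it crosses a nearly flat shelf, falling only a little, without stopping at a minimum: on this path cycloaddition and loss of dinitrogen are one step.

Energies and bond orders enter from here on. Unless the sentence names something else, read every energy as electronic energy at B3LYP-D3(BJ)/def2-SVP in the gas phase and every barrier as measured from the complex of the two partners. Bond orders are Wiberg bond orders in the IAO basis.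

Where in the stretch of bond change does the transition state lie? The transition state comes at 16% of the stretch of the path in which the bonds change. The atoms to look at next are C6, C3, C5 and C9, with N7 and N1 beside them. The point at 16% of the stretch of the path in which the bonds change has an electronic energy at B3LYP-D3(BJ)/def2-SVP in the gas phase of 24.7 kcal/mol above the complex of the two partners, with 2.13 Å for C6-C3 (bond order 0.36), 2.27 Å for C5-C9 (0.30), 1.38 Å for C6-N7 (1.22), 1.37 Å for N1-C5 (1.28).

How high is the barrier of the step? The calculation gives a barrier of 24.7 kcal/mol above the complex of the two partners, in electronic energy at B3LYP-D3(BJ)/def2-SVP in the gas phase, and beside it stands a barrier of 26.0 kcal/mol above the complex of the two partners, in electronic energy at ωB97M-V/def2-TZVP//B3LYP-D3(BJ)/def2-SVP in the gas phase.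

How far have the four bonds moved at the saddle point? The four forming and breaking bonds have made 20% of their change in bond order at the transition state, on average: by that measure (under 40% early, over 60% late) it is early; where it lies on the way, in per cent of the stretch, is another measure.

Do the two new bonds, C6-C3 and C5-C9, change one after the other, or in the same part of the path? Along the path C6-C3 and C5-C9 change together. In numbers, C6-C3 is half changed at 26% of the stretch of the path in which the bonds change, and C5-C9 is half changed at 29% of that stretch.

And how do the two bonds that break, C6-N7 and N1-C5, stand against the new ones? Along the path C6-C3 changes before C6-N7, and along the path N1-C5 lags behind C5-C9. For the bonds that break, C6-N7 is half changed at 70% of the stretch of the path in which the bonds change, and N1-C5 is half changed at 71% of that stretch. The path runs in two stages through a single transition state, with no minimum between them.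

C6-N7 and N1-C5 are the bonds to read once more, beside C6-C3 and C5-C9. The point at 100% of the stretch of the path in which the bonds change has an electronic energy at B3LYP-D3(BJ)/def2-SVP in the gas phase of 66.7 kcal/mol below the complex of the two partners, with 1.41 Å for C6-C3 (bond order 1.32), 1.41 Å for C5-C9 (1.33), 2.31 Å for C6-N7 (0.08), 2.38 Å for N1-C5 (0.08). At 100% of that stretch the path is not yet at its end: the energy there lies 29.0 kcal/mol above the minimum at the product end of the path. The step has a reaction energy that comes to -95.7 kcal/mol between the minima at the two ends of the path, in electronic energy at B3LYP-D3(BJ)/def2-SVP in the gas phase.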